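In `C/[CH:3]=[N+:6](/C)[O-:7].CN(C)C(=O)[C:9]#[N:8]>>CN(C)C(=O)[C:9]1=[N:8][C@H:3](C)[N:6](C)[O:7]1`, C3 carries a methyl group and a hydrogen, and its neighbour N6 carries a second methyl group as well as O7. In this open-chain molecule, C3 is double-bonded to N6, N6 bears a formal positive charge and O7 a formal negative charge. The other molecule is a dimethylamide with a cyano group on its carbonyl carbon. C9 is the cyano carbon, triple-bonded to N8; the carbonyl group stands next to C9, and the two methyl groups sit on the amide nitrogen beyond it. N8 has no substituent. Two bonds form between the molecules: C3-N8 joins the carbon of the open chain to the cyano nitrogen, and O7-C9 joins the oxygen to the cyano carbon. C3-N6 drops to a single bond, and N8-C9 drops from a triple to a double bond. The formal charges on N6 and O7 are gone in the product. The new ring has five atoms, C3, N6, O7, C9 and N8. In it, C3 is a stereocentre, and C9 bears O7, N8 and the carbonyl group. As drawn, this reaction is a 1,3-dipolar cycloaddition of a nitrone to a nitrile; a card (the numbers of one class's reactions, counted together) of that class is counted over 32 such reactions that we have computed ourselves; these reactions all pair a nitrone with a cyanoformate ester, a carbamoyl cyanide, a sulfonyl cyanide or an N,N-disubstituted cyanamide. Energies are electronic energies at ωB97M-V/def2-TZVP//B3LYP-D3(BJ)/def2-SVP in the gas phase; a barrier counts from the separated molecules. Eight of ten barriers of the card lie between 3.2 kcal/mol and 12.9 kcal/mol; the median is 7.8 kcal/mol. On its own members, one left out at a time, the card's estimate errs by 3.6 kcal/mol on the mean and stays within two kcal/mol for 19% of them. Left out in its turn, this reaction is given 7.4 kcal/mol. The calculation on this reaction itself puts the barrier at 10.2 kcal/mol. Among the card's barriers this one lies inside the span that holds eight of ten. The estimate came out 2.8 kcal/mol too low, a miss smaller than the card's mean error of 3.6 kcal/mol. At the saddle point, for C3-N8 the card's middle eight tenths run from 1.98 Å to 2.14 Å, the card's estimate is 2.07 Å, the calculated length 1.99 Å; for O7-C9 the card's middle eight tenths run from 1.76 Å to 1.98 Å, the card's estimate is 1.82 Å, the calculated length 1.90 Å.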